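Student: In `FC(F)(F)c1cccc([C:9]#[N+:5][O-:1])c1.COC(=O)[C:4]#[C:7]C(F)(F)F>>COC(=O)[c:4]1[c:9](-c2cccc(C(F)(F)F)c2)[n:5][o:1][c:7]1C(F)(F)F`, which bonds does this step make and break, and how far does its barrier move between the two calculations?

Tutor: The bonds to make are C9-C4 and O1-C7, and the two triple bonds, C9-N5 and C4-C7, each give way to a double bond. As drawn, from left to right, this step is a 1,3-dipolar cycloaddition of a nitrile oxide to an alkyne.

Take the two molecules in turn. The nitrile oxide `[O-:1][N+:5]#[C:9]c1cccc(C(F)(F)F)c1` has the chain C9, N5, O1, with a triple bond between C9 and N5, a formal positive charge on N5 and a formal negative charge on O1. C9 carries a phenyl ring, and that ring has a trifluoromethyl group meta to C9. The alkyne `COC(=O)[C:4]#[C:7]C(F)(F)F` has its triple bond between C4 and C7, with a methyl ester group on C4 and a trifluoromethyl group on C7. Neither alkyne carbon carries a hydrogen.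

The ends of the chain, C9 and O1, are the atoms that take up the alkyne carbons: C9 bonds to C4, and O1 bonds to C7. At the saddle point, O1, N5, C9, C4 and C7 form a ring of five atoms.

The product `COC(=O)[c:4]1[c:9](-c2cccc(C(F)(F)F)c2)[n:5][o:1][c:7]1C(F)(F)F` is an isoxazole, with a new five-membered ring. C9 now bears C4 beside its aryl ring, C7 now bears O1 beside its trifluoromethyl group, and N5 and O1 carry no formal charge.

Electronic energies in the gas phase, barriers from the separated molecules; both levels on geometries from B3LYP-D3(BJ)/def2-SVP. This step's barrier reads 14.3 kcal/mol at B3LYP/def2-SVP and 3.3 kcal/mol at B3LYP-D3(BJ)/def2-SVP, a move by -11.0 kcal/mol. For that change the class's median is -6.9 kcal/mol over 138 steps computed alike; eight of ten lie between -8.5 kcal/mol and -5.2 kcal/mol; this step lies under the lower end of that span. What carries over to a next step computed alike is the barrier at B3LYP/def2-SVP plus the class's median, with an allowance of 1.7 kcal/mol, as an estimate of the barrier at B3LYP-D3(BJ)/def2-SVP: of the steps counted, eight of ten or more bear that out. This step's own barriers, 14.3 kcal/mol at B3LYP/def2-SVP and 3.3 kcal/mol at B3LYP-D3(BJ)/def2-SVP, differ by 11.0 kcal/mol; with the median added the sum reads 7.4 kcal/mol and misses by 4.1 kcal/mol: outside the allowance. This step is itself among the 138 steps counted.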